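A: The forecaster saw the structures, the bonds that change, the level and the medium. It saw no energy and no length from the calculation. The step is `Fc1ccc([C@H]2[C@@]3(CC[C@@H](c4ccccc4C(F)(F)F)CO3)OCC[N@+:6]2([CH2:8][CH:7]=[CH2:1])[O-:2])cc1>>[O:2]([N:6]1[C@@H](c2ccc(cc2)F)[C@@]2(OCC1)OC[C@H](c1c(C(F)(F)F)cccc1)CC2)[CH2:1][CH:7]=[CH2:8]`.

B: What kind of step is that?

A: As drawn, the step is a [2,3]-sigmatropic shift of an N-allyl amine oxide.

B: What can we read off the drawing?

A: In the reactant N6 carries a formal positive charge and O2 a formal negative charge. C8 joins N6 to the allyl group, whose double bond is C1-C7. C1-O2 forms and C8-N6 breaks. C1-C7 turns into a single bond and C7-C8 rises to a double bond. In the product O2 is joined to both N6 and C1, and N6 is neutral.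

B: How did the forecaster reason toward a barrier?

A: The forecaster reasoned that the charge-separated nitrogen-oxygen unit would be a strong internal nucleophile and that the cationic nitrogen would be a good leaving group. It reasoned that neutralizing that dipole would make the step strongly exothermic. It thought the unstabilized oxide oxygen would raise the reactant relative to the transition state. The change from a four-substituted nitrogen to a three-coordinate one should lower the barrier further. The forecaster judged that breaking a carbon-nitrogen bond would be a cost.

B: And the two partial bonds?

A: The forecaster reasoned that so exothermic a step should have an early transition state. It expected C1-O2 to be long, since the oxygen would only be beginning to engage the alkene terminus. It expected C8-N6 to be stretched, since the weak bond to the cationic nitrogen should yield easily.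

B: Now the calculation. What stands behind its energies?

A: Coordinates and energies were produced by OrbMol v2 (a neural network potential). The measure is gas-phase electronic energy, from the minimum on the reactant side, unless noted. A single starting conformer underlies the barrier.

B: How do the two sides compare?

A: The step comes out with a -14.2 kcal/mol reaction energy, from the first minimum to the last.

B: How high is the saddle point?

A: The calculation puts the step at a barrier of 20.3 kcal/mol. The blind guess of 16.0 kcal/mol for the barrier ended up 4.3 kcal/mol too low.

B: Take the forming bond.

A: The product has a C1-O2 distance of 1.42 Å in the path's last minimum, and the transition state has C1-O2 measuring 2.01 Å at the saddle point. The guess of 2.10 Å for C1-O2 ended up 0.09 Å too long.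

B: How do the bonds around the allyl group look there?

A: Wiberg bond orders were taken from GFN2-xTB. The transition state has C1-O2 with a bond order of 0.39 at the transition state, C7-C8 with a bond order of 1.45 and C1-C7 with a bond order of 1.48.

B: And the breaking bond?

A: The transition state has C8-N6 with a bond order of 0.37. The reactant has C8-N6 measuring 1.51 Å at the path's start, and the transition state has C8-N6 at 2.00 Å at the transition state. The forecast of 1.95 Å for C8-N6 ended up 0.05 Å too short. The potential imitates ωB97M-V/def2-TZVPD. To agree with DFT on like steps, the energy of the saddle point was lowered by three tenths of a kcal/mol.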